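On both sides of the step every bond stays in place, and the start and the end share one drawing: `[c:6]1(-[c:8]2c(ccc[cH:7]2)Cl)[n:1]c(S(C)(=O)=O)[nH:3][c:11]1-[c:2]1[cH:10]ccc[c:9]1[Cl:12]`. The moving part is the C11-C2 bond, which joins the five-membered ring holding N1 and N3 to a chlorophenyl ring, while the methylsulfonyl group stays on the carbon between N1 and N3. The step is a rotation about the bond linking two aromatic rings, through the plane. Next to the axis, C6 bears an aryl ring, N3 bears a hydrogen, C9 bears a chlorine and C10 bears a hydrogen. OrbMol v2 (a neural network potential) yielded both energies and geometries.

The forecaster reasoned that the five-membered ring splayed its substituents outward and so eased the contacts beside the axis, compared with a six-membered partner. The forecaster placed Cl12 beside N3 and H3 in the flat form and judged this the gentler side for the chlorine, since a weak attraction to the polarised H3 offset much of the repulsion, although the chlorine still had to bend away. The main cost was thought to lie on the other edge, where H10 was pushed against C6 and C8 while the neighbouring chlorophenyl ring stayed roughly perpendicular and slid outward. The electron-poor ring bearing the sulfonyl group was credited with conjugating with the moving ring, which returned a little energy at planarity. The start was pictured as a compromise among that conjugation, the attraction between the chlorine and H3, and the crowding from the adjacent aryl group. The forecaster therefore settled on a moderate barrier, above that of an unhindered aryl azole and far beneath that of a passage with the chlorine facing the neighbouring ring.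

The computed path runs from one minimum through one saddle point to the next minimum. The potential was built to copy ωB97M-V/def2-TZVPD. At the transition state C6 faces C10 and N3 faces C9. At the transition state the dihedral angle C6-C11-C2-C9 comes to -176°. The twist of one ring against the other reads 4° at the saddle, against about 45° before the turn and about 50° after the turn, and the guess of 54° for the twist at the start was about 9° too wide. C11-C2 passes from 1.47 Å through 1.48 Å at the transition state to 1.47 Å. At the transition state the angle C11-C2-C10 comes to 118°; it is 119° before the turn and 119° after the turn. Where C6 passes C10, C8···H10 closes to 2.32 Å at the saddle point. At the transition state, where N3 meets C9, H3···Cl12 is down to 2.27 Å. A turn about C6-C8 comes with the motion. Gas-phase electronic energy is meant, measured from the starting minimum. The passage carries a barrier of 4.1 kcal/mol. The path started from one starting conformer. Counted from the start, the final form is 1.4 kcal/mol higher, which leaves 2.7 kcal/mol for the reverse step. For the barrier the forecast was 7.0 kcal/mol, 2.9 kcal/mol too high. Only this passage was computed, not the one that brings C6 past C9.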